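`O=[C:9]=[CH:3]/[CH:1]=[C:2](/c1ncco1)[CH:7]=[CH2:5]`

The reactant is an open chain of six carbon atoms with a ketene at one end and a vinyl group at the other. The ketene carbon C9 carries the oxygen and is doubly bonded to C3, which bears one hydrogen. C3 is singly bonded to C1, and C1, also with one hydrogen, is doubly bonded to C2. C2 is the substituted atom of the chain: it holds an oxazole ring, attached through the ring carbon that stands between nitrogen and oxygen, and it holds C7, the vinyl carbon. C5, the other vinyl carbon, is a methylene end with two hydrogens.

The step as drawn is `O=[C:9]=[CH:3]/[CH:1]=[C:2](/c1ncco1)[CH:7]=[CH2:5]>>O=[C:9]1[CH2:5][CH:7]=[C:2](c2ncco2)[CH:1]=[CH:3]1`. The step drawn here, read from left to right, is a six-electron ring closure of a dienylketene to a cyclohexa-2,4-dienone.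

C9 and C5 are the two ends of the chain, and C9-C5 is the one new bond, so the chain closes on itself. The product as drawn holds a six-membered carbon ring. Read around that ring, the atoms run C9, C5, C7, C2, C1, C3. C9 keeps its oxygen as a ketone, and C5 stays a methylene group, now within the ring. C3-C1 and C2-C7 each rise to a double bond, while C9-C3, C1-C2 and C7-C5 each drop to a single bond. One bond forms and none breaks as drawn, and the oxazole ring stays on C2.

Unless something else is named, an energy here is an electronic energy at B3LYP-D3(BJ)/def2-SVP in the gas phase, and a barrier is counted from the minimum at the reactant end of the path. Bond orders are Wiberg bond orders in the IAO basis.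

The atoms to look at along the path are the two chain ends, C9 and C5. In the calculation, at 6% of the stretch of the path in which the bonds change the electronic energy at B3LYP-D3(BJ)/def2-SVP in the gas phase is 3.1 kcal/mol above the minimum at the reactant end of the path, with C9-C5 at 2.53 Å (bond order 0.09). Where does the transition state lie? The transition state comes at 39% of the stretch of the path in which the bonds change, and judged by how far the bond changes have come, the transition state is early. How high does the path stand there? The calculation gives a barrier in electronic energy above the minimum at the reactant end of the path at B3LYP-D3(BJ)/def2-SVP in the gas phase that comes to 6.3 kcal/mol, and beside it stands a barrier in electronic energy above the minimum at the reactant end of the path at ωB97M-V/def2-TZVP//B3LYP-D3(BJ)/def2-SVP in the gas phase that comes to 9.8 kcal/mol. In how many stages do the bonds change? Along the path the bonds change in one stage. Where on the stretch does the new bond C9-C5 come to its midway mark? C9-C5 reaches half of its change at 55% of the stretch of the path in which the bonds change. Back at C9 and C5, at 95% of the stretch of the path in which the bonds change the electronic energy at B3LYP-D3(BJ)/def2-SVP in the gas phase is 19.6 kcal/mol below the minimum at the reactant end of the path, with C9-C5 at 1.65 Å (bond order 0.90). The point at 95% of that stretch is not the path's end: its energy stands 8.3 kcal/mol above the minimum at the product end of the path. The step has a reaction energy in electronic energy between the minima at the two ends of the path at B3LYP-D3(BJ)/def2-SVP in the gas phase that comes to -27.9 kcal/mol.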